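Which bonds have to be made and which broken is read from the atom labels of the reaction as drawn, `C/[N+:7]([CH2-:4])=[CH:8]/C#N.CCO[C:6]#[CH:2]>>CCO[C:6]1=[CH:2][C@H:8](C#N)[N:7](C)[CH2:4]1`. The step drawn here, read from left to right, is a 1,3-dipolar cycloaddition of an azomethine ylide to an alkyne.

The left side holds two molecules. The ylide `C/[N+:7]([CH2-:4])=[CH:8]/C#N` has a formal positive charge on N7 and a formal negative charge on its methylene end, C4; a double bond joins N7 to C8, and C8 carries the cyano group. The alkyne `CCO[C:6]#[CH:2]` is terminal: a triple bond joins C2 to C6, with a hydrogen on C2 and the ethoxy group on C6. The right side holds one uncharged molecule, `CCO[C:6]1=[CH:2][C@H:8](C#N)[N:7](C)[CH2:4]1`, which contains a five-membered ring with one nitrogen atom.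

Two new bonds appear on the product side. C8-C2 forms between the carbon bearing the cyano group and the terminal alkyne carbon. C4-C6 forms between the methylene end and the carbon bearing the ethoxy group. No atom pair bonded on the left is separated on the right, and no bond breaks as drawn. C2-C6 drops to a double bond, and the double bond at N7 is a single bond in the product. The formal charges of the ylide have no counterpart on the right. The product is drawn as one defined stereocentre, at C8.

In this class two molecules become one; everything here is at B3LYP-D3(BJ)/def2-SVP in the gas phase, the geometries and harmonic frequencies too; for both reaction energies the reactant side's energy is taken off the product side's: a difference between the separate, relaxed molecules of the two sides; free energies are for ideal gases at 298.15 K, each species at 1 atm. This step's reaction energy: -83.3 kcal/mol in electronic energy, -64.3 kcal/mol in free energy; the correction is +19.0 kcal/mol. Two molecules end as one, so free motion has turned into vibration: the entropy term alone comes to +15.4 kcal/mol; the remaining +3.6 kcal/mol of the correction comes from zero-point energy and thermal enthalpy. Across all classes, over 22,021 computed steps in which two molecules become one (none larger than 28 non-hydrogen atoms), the median correction is +18.1 kcal/mol, four in five from +16.1 kcal/mol to +19.7 kcal/mol; where no class is known, add 18.1 kcal/mol to the electronic reaction energy and keep a margin of 2.0 kcal/mol. That margin comes from the classes counted, most of them cycloadditions, and does not hold for every class: many steps that join two molecules add only about 15 kcal/mol. Set apart as this class, 482 counted steps show a median correction of +17.9 kcal/mol, with +16.3 kcal/mol to +19.5 kcal/mol for four in five; this step's own correction lies inside that range. With the class known, add 17.9 kcal/mol to a further step's electronic reaction energy to get the one in free energy, with a margin of 1.6 kcal/mol, that range's farthest reach from its median; the margins told here describe the correction's spread, not the reaction energy's accuracy. This step by the coarser rule: -65.2 kcal/mol, against -64.3 kcal/mol from the calculation, a gap of 0.9 kcal/mol, inside that rule's margin of 2.0 kcal/mol. The class's rule on this step: -83.3 kcal/mol plus 17.9 kcal/mol gives -65.4 kcal/mol, 1.1 kcal/mol from the computed -64.3 kcal/mol, inside the class's margin of 1.6 kcal/mol; of the two the rule by the count of molecules lands nearer.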